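In `[H]/[N:8]=[C:3](\[CH:1]=O)[CH:5]=[C:4](N)N` the formyl group sits on C3, and C3 also carries the imine nitrogen N8 with its hydrogen. Next to C3 stands C5, a carbon with one hydrogen, and C5 is joined by a double bond to C4. Two amino groups sit on C4, and no other group does. So the formyl carbon C1 is bonded to one end of a chain of three carbons, C3, C5 and C4, and the amino groups stand on the other end.

What does the step do to this chain? The whole change is `[H]/[N:8]=[C:3](\[CH:1]=O)[CH:5]=[C:4](N)N>>N[C:4](N)([CH:1]=O)[CH:5]=[C:3]=[NH:8]`. The formyl group moves from C3 to C4: C4-C1 forms and C3-C1 breaks. C3-C5 rises to a double bond and C4-C5 drops to a single bond. In `[NH:8]=[C:3]=[CH:5][C:4](N)(N)[CH:1]=O` the four neighbours of C4 are the two amino nitrogens, C1 and C5, and C3 is bonded to C5 and N8 alone.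

How hard should such a move be, and what should its transition state look like? From the structures the forecaster reasoned that the two amino groups would push electron density through C5 toward C3 and N8. It reasoned that C4 would then be a poor site for a new bond. The forecaster thought the formyl carbon C1 would be an electrophilic centre as well, so the new bond would join two electron-poor atoms. The conjugation of the reactant would be lost on the way to a product that should lie well above it. The transition state should therefore come late and look much like the product.

In what manner should the formyl group travel? The forecaster expected C3-C1 to lengthen first. The forecaster pictured the formyl carbon swinging over C5 while only loosely held. C4-C1 should close only in the final part of the descent. The path would thus run in two stages, with a breaking stage and then a forming stage. The forecaster reasoned that loss of conjugation and the poor electronic match would fix the height of the barrier.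

What does the calculation make of this reaction? Two conventions come before any number. What follows is electronic energy at B3LYP-D3(BJ)/def2-SVP in the gas phase wherever nothing else is named, with each barrier counted from the minimum at the reactant end of the path. The bond orders are of Wiberg's kind, in the IAO basis.

What is there to see at C1 on the way up? The bonds to look at are C4-C1 and C3-C1. 2% into the stretch of the path in which the bonds change, the electronic energy at B3LYP-D3(BJ)/def2-SVP in the gas phase stands at 42.1 kcal/mol above the minimum at the reactant end of the path; C4-C1 is 2.49 Å long (bond order 0.02), C3-C1 is 1.57 Å long (0.91).

Where is the top of the path? Of the five atoms C1, C3, C4, C5 and N8, four form a ring in the transition state, and C3-N8, a bond that changes only in its computed order, lies outside that ring. The transition state lies at 50% of the stretch of the path in which the bonds change. The calculation gives a barrier of 73.5 kcal/mol in electronic energy above the minimum at the reactant end of the path at B3LYP-D3(BJ)/def2-SVP in the gas phase. Beside it stands a barrier of 74.5 kcal/mol in electronic energy above the minimum at the reactant end of the path at ωB97M-V/def2-TZVP//B3LYP-D3(BJ)/def2-SVP in the gas phase. On the height of the climb, the blind forecast of 42.0 kcal/mol for the barrier in electronic energy above the minimum at the reactant end of the path at B3LYP-D3(BJ)/def2-SVP in the gas phase lies 31.5 kcal/mol under the calculated value. Its place on the path comes next. The blind forecast that the transition state would be late does not hold: judged by how far the bond changes have come, the transition state is central.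

What is there to see past the top? The same two bonds at C1 are the ones to read again. 75% into the stretch of the path in which the bonds change, the electronic energy at B3LYP-D3(BJ)/def2-SVP in the gas phase stands at 60.6 kcal/mol above the minimum at the reactant end of the path; C4-C1 is 1.92 Å long (bond order 0.63), C3-C1 is 2.21 Å long (0.11). At 75% of that stretch the path is not yet at its end: the energy there lies 33.3 kcal/mol above the minimum at the product end of the path. The calculation arrives at a 27.3 kcal/mol reaction energy in electronic energy between the minima at the two ends of the path at B3LYP-D3(BJ)/def2-SVP in the gas phase.

How many stages does the path run in? The blind forecast that the path would run in two stages does not hold: the path runs in one stage.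

And C3-C1 and C4-C1: do they change together or one after the other? The forecast that C3-C1 would change before C4-C1 along the path has the numbers leaning for it: past the top they put C3-C1 ahead, though not by enough on every measure for a firm call.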